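`C[Se@@:1](=[O:2])[C:4](C)(C)[CH2:8]CCC#N`

The ring in which the bonds change has five atoms, Se1, O2, H8, C8 and C4, and it belongs to the step `C[Se@@:1](=[O:2])[C:4](C)(C)[CH2:8]CCC#N>>C[Se:1][OH:2].C[C:4](C)=[CH:8]CCC#N`. The step drawn here, read from left to right, is a selenoxide syn elimination.

In the reactant, Se1 carries a methyl group, O2 and C4. C4 bears two methyl groups and is joined to C8, which holds H8 and the chain that ends in the cyano group. Reading across the arrow, H8-O2 forms, while H8-C8 and C4-Se1 break. C8-C4 rises to a double bond, and Se1-O2 drops to a single bond. One molecule goes in and two come out.

How high is the saddle point that joins these two sides? From which minimum is its height counted, and what does that height become from one level to the next?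

Energies are given in electronic energy at ωB97M-V/def2-TZVP//B3LYP-D3(BJ)/def2-SVP in the gas phase and a barrier is counted from the reactant at its lowest located minimum, unless something else is named. The calculation assigns the step a barrier of 25.4 kcal/mol at ωB97M-V/def2-TZVP//B3LYP-D3(BJ)/def2-SVP in the gas phase, in electronic energy, above the reactant at its lowest located minimum.

The path itself also ends on the reactant side in a minimum, and that minimum is a starting point of its own. From this second zero, the same saddle point carries a barrier of 23.3 kcal/mol at ωB97M-V/def2-TZVP//B3LYP-D3(BJ)/def2-SVP in the gas phase, in electronic energy, above the minimum at the reactant end of the path.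

Now the count returns to the first zero, and the method of calculation is what varies. Across the calculations, level after level on the same structures (the saddle point and the minima on both sides, from B3LYP-D3(BJ)/def2-SVP), the barrier in electronic energy above the reactant at its lowest located minimum in the gas phase reads 17.2 kcal/mol at B3LYP-D3(BJ)/def2-SVP, 19.4 kcal/mol at B3LYP-D3(BJ)/6-31G(d), 24.2 kcal/mol at M06-2X/6-31G(d), 25.1 kcal/mol at M06-2X/def2-TZVP and 25.4 kcal/mol at ωB97M-V/def2-TZVP.

Each of these can also be set against the level of the geometries. The functional stays and only the basis set changes in the first comparison: with B3LYP-D3(BJ)/def2-SVP as the reference, B3LYP-D3(BJ)/6-31G(d)//B3LYP-D3(BJ)/def2-SVP gives a barrier, counted from the reactant at its lowest located minimum, that is 2.2 kcal/mol higher, in electronic energy in the gas phase. The next comparison replaces the functional as well: with B3LYP-D3(BJ)/def2-SVP as the reference, M06-2X/6-31G(d)//B3LYP-D3(BJ)/def2-SVP gives a barrier, counted from the reactant at its lowest located minimum, that is 7.0 kcal/mol higher, in electronic energy in the gas phase. The last one keeps that new functional and takes another basis set: with B3LYP-D3(BJ)/def2-SVP as the reference, M06-2X/def2-TZVP//B3LYP-D3(BJ)/def2-SVP gives a barrier, counted from the reactant at its lowest located minimum, that is 7.9 kcal/mol higher, in electronic energy in the gas phase.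

Where does the step lead? Its far end holds `C[Se]O` and `CC(C)=CCCC#N`. The step shows a -11.7 kcal/mol reaction energy at B3LYP-D3(BJ)/def2-SVP in the gas phase, in electronic energy, between the minima at the two ends of the path. The step has a -7.6 kcal/mol reaction energy at ωB97M-V/def2-TZVP//B3LYP-D3(BJ)/def2-SVP in the gas phase, in electronic energy, between the minima at the two ends of the path.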